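In `[CH:3]#[N+:5][CH2-:8].CO[C:1](C)=[CH2:6]>>CO[C@@:1]1(C)[CH:3]=[N:5][CH2:8][CH2:6]1`, the alkene carbon C1 carries a methoxy group and a methyl group, and the other alkene carbon, C6, is an unsubstituted methylene end. The step drawn here, read from left to right, is a 1,3-dipolar cycloaddition of a nitrile ylide to an alkene. The ylide `[CH:3]#[N+:5][CH2-:8]` has a triple bond between C3, which bears one hydrogen, and the positively charged N5; its other end is the methylene carbon C8, which bears a formal negative charge. The alkene `[CH2:6]=[C:1](C)OC` is an enol ether, with the oxygen of the methoxy group on C1. The product `CO[C@@:1]1(C)[CH:3]=[N:5][CH2:8][CH2:6]1` is a five-membered cyclic imine. Two bonds are new on the product side: C3-C1 forms at the carbon with the methoxy and methyl groups, and C8-C6 forms at the methylene end. No pair of atoms bonded on the reactant side is separated on the product side. C1-C6 drops to a single bond, and the carbon-nitrogen triple bond of the ylide appears as a double bond in the ring. N5 and C8 carry no formal charge in the product. C1 is a stereocentre there, drawn with one configuration. Both reaction energies are differences between the separate, relaxed molecules of the two sides, product side less reactant side; everything here is at B3LYP-D3(BJ)/def2-SVP in the gas phase, the geometries and harmonic frequencies too; in this class two molecules become one; free energies are for ideal gases at 298.15 K, each species at 1 atm. This step's reaction energy is -62.8 kcal/mol in electronic energy and -44.0 kcal/mol in free energy: a correction of +18.8 kcal/mol. +14.4 kcal/mol is the entropy term by itself: two freely moving molecules have become one, which trades translation and rotation for vibration; zero-point energy and thermal enthalpy make up the other +4.4 kcal/mol of the correction. Over all 22,021 computed steps in which two molecules become one, whatever their class, none larger than 28 non-hydrogen atoms, +18.1 kcal/mol is the median correction, and from +16.1 kcal/mol to +19.7 kcal/mol lie four in five; where no class is known, add 18.1 kcal/mol to the electronic reaction energy and keep a margin of 2.0 kcal/mol. That margin comes from the classes counted, most of them cycloadditions, and does not hold for every class: many steps that join two molecules add only about 15 kcal/mol. In this one class 262 steps are counted: median correction +19.4 kcal/mol, four fifths of them between +18.3 kcal/mol and +20.3 kcal/mol; the step told here stands inside that range. For a further step of the class: add 19.4 kcal/mol to its electronic reaction energy to obtain the one in free energy; margin 1.1 kcal/mol, that range's farthest reach from its median; neither margin says how accurate a reaction energy is at this level: each measures the spread of the correction. Here the rule by the count of molecules yields -44.7 kcal/mol and the calculation -44.0 kcal/mol: a gap of 0.7 kcal/mol, inside that rule's margin of 2.0 kcal/mol. The class's rule on this step: -62.8 kcal/mol plus 19.4 kcal/mol gives -43.4 kcal/mol, 0.6 kcal/mol from the computed -44.0 kcal/mol, inside the class's margin of 1.1 kcal/mol; here the class's rule comes nearer.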